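Look at the reaction as drawn: `c1cc(OC[CH:7]=[CH2:4])[c:8]c(c1O)C/C=C(\C)CCc1c(c(C=O)c(O)c(c1C)O)C>>c1(c(CC/C(=C/Cc2c(ccc3[c:8]2[CH2:4][CH:7]CO3)O)C)c(c(C=O)c(O)c1O)C)C`. C8 is the ring carbon that carries the unpaired electron, and it bears no hydrogen. Next to it stand two ring carbons: one holds the oxygen of the allyloxy group, the other holds the side chain with its own double bond. Now the allyl group. C7 is its inner alkene carbon, with one hydrogen, joined to the methylene group on oxygen. C4 is its terminal carbon, with two hydrogens. What changes between the two drawings? C4-C8 forms, and C4-C7 falls to a single bond. In the product the unpaired electron sits on C7. This is a six-membered ring closure by an aryl radical onto an allyl group.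

What do you want to know now? How far apart are C4 and C8 in the transition structure, and how long is C4-C7 there? How high does the barrier lie? Where does the step finish?

Begin with the double bond, which shows C4-C7 at 1.32 Å in the path's first minimum. The next picture has C4-C8 at 2.31 Å at the transition state and C4-C7 measuring 1.35 Å at the saddle point. The picture of the new ring has C4-C8 of length 1.51 Å at the end of the path and C4-C7 measuring 1.48 Å at the product end of the path.

Now for the energy: the scale is gas-phase electronic energy, from the minimum on the reactant side. Both geometries and energies rest on OrbMol v2, a neural network potential. So how high is the climb? The calculation gives a 5.5 kcal/mol barrier. And where does the step finish? For this step you get a reaction energy of -40.6 kcal/mol from the first minimum to the last. A single initial conformer underlies the barrier. The potential imitates ωB97M-V in def2-TZVPD.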